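Which groups sit on the reacting atoms? You can read them off the drawing: `C1CC([N+:2](=[CH2:8])[CH-:9]/[CH:6]=[CH:7]\[CH3:1])C1>>C1CC([N:2]([CH3:8])/[CH:9]=[CH:6]\[CH:7]=[CH2:1])C1`. As drawn, from left to right, this step is a [1,6] shift of hydrogen from a methyl group, cis to the dipole on the far carbon of the vinyl group, to the methylene end of a vinyl azomethine ylide, giving an N-methyl-1-aminodiene. Take the reactant atom by atom. N2 carries the positive formal charge and three substituents: a cyclobutyl group, the methylene carbon C8 joined by a double bond, and C9, which carries the negative formal charge and one hydrogen. From C9 a single bond runs to C6, and C6 is joined by a cis double bond to C7. C7 bears the methyl carbon C1, and H1 is one of the three hydrogens on C1. Which bonds must change? H1-C1 breaks and H1-C8 forms. Now turn to the bonds among the carbons and N2. N2-C8 drops to a single bond, C7-C6 drops to a single bond, and C6-C9 and C1-C7 each rise to a double bond. What do you have in the product? You have a molecule with no formal charges: C8 is a methyl group on N2, C1 is a terminal methylene, and N2 bears the diene chain C9, C6, C7, C1, with the C6-C9 double bond drawn cis. Geometries from B3LYP-D3(BJ)/def2-SVP; on them electronic energies in the gas phase, barriers from the reactant at its lowest located minimum. At B3LYP-D3(BJ)/def2-SVP this step's barrier is 6.3 kcal/mol, at B3LYP-D3(BJ)/def2-TZVP 8.7 kcal/mol: a move by +2.4 kcal/mol. In its class 127 steps are computed alike, median move +2.2 kcal/mol; between +1.8 kcal/mol and +2.5 kcal/mol fall eight of ten moves: this step lies inside that span. The class's median added to the barrier at B3LYP-D3(BJ)/def2-SVP estimates the barrier at B3LYP-D3(BJ)/def2-TZVP for a next step computed alike, 0.4 kcal/mol being the allowance: among the steps counted the allowance covered eight of ten or more. Left as they are, this step's two barriers are 2.4 kcal/mol apart; the sum with the median, 8.5 kcal/mol, is 0.2 kcal/mol off, within the allowance. The 127 steps counted do not include this step.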